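How much does the barrier of this step depend on the level of theory, if the structures stay the same?

The ring in which the bonds change has five atoms at the saddle point, and to find them you need the step as drawn: `C=CC/[N+:6]([O-:2])=[CH:1]/c1ccccc1.C[C:9]#[CH:7]>>C=CC[N:6]1[O:2][C:9](C)=[CH:7][C@H:1]1c1ccccc1`. As drawn, from left to right, this step is a 1,3-dipolar cycloaddition of a nitrone to an alkyne.

Let us read the left side together. In the nitrone, C1 carries the phenyl ring and one hydrogen and is drawn double-bonded to N6. N6 bears the formal positive charge, the allyl group and O2, and O2 bears the formal negative charge. In the alkyne, C7 is the terminal carbon with its hydrogen, and C9 carries the methyl group. Now the right side. C1 is bonded to C7 and O2 is bonded to C9, so two bonds form: C1-C7 and O2-C9. C1-N6 drops to a single bond. C7-C9 is drawn triple on the left and double on the right.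

All of that comes from the drawing alone. The energies need a calculation, and one set of structures serves for all of them: the saddle point and the minima on both sides were optimised at B3LYP-D3(BJ)/def2-SVP, and every other level is a single point on those structures. That leaves plain questions. How high is the barrier at the level of the geometry? What does each of the other levels give for this same saddle point? What reaction energy goes with each level? And how far does each barrier lie from the one at the level of the geometry?

Here the level is B3LYP-D3(BJ)/def2-SVP in the gas phase, energies are told in electronic energy and a barrier is measured from the separated molecules, save where something else is named. For this saddle point the calculation finds a barrier of 12.9 kcal/mol above the separated molecules, in electronic energy at B3LYP-D3(BJ)/def2-SVP in the gas phase.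

Take the other levels name by name, and within a name basis set by basis set. With another basis set on the same structures, the step has a barrier of 11.8 kcal/mol above the separated molecules, in electronic energy at B3LYP-D3(BJ)/6-31G(d)//B3LYP-D3(BJ)/def2-SVP in the gas phase. A new name enters next, and with it the step has a barrier of 11.5 kcal/mol above the separated molecules, in electronic energy at PBE0-D3(BJ)/def2-SVP//B3LYP-D3(BJ)/def2-SVP in the gas phase. Its second basis set brings a barrier of 15.4 kcal/mol above the separated molecules, in electronic energy at PBE0-D3(BJ)/def2-TZVP//B3LYP-D3(BJ)/def2-SVP in the gas phase. The third name, on the same saddle point, brings a barrier of 15.1 kcal/mol above the separated molecules, in electronic energy at ωB97X-D/def2-SVP//B3LYP-D3(BJ)/def2-SVP in the gas phase. Its second basis set brings a barrier of 17.9 kcal/mol above the separated molecules, in electronic energy at ωB97X-D/6-311+G(d,p)//B3LYP-D3(BJ)/def2-SVP in the gas phase.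

Now the two ends of the step, the product against the reactants, in the same order. The level of the geometry has a reaction energy that comes to -44.3 kcal/mol between the separate, relaxed molecules of the two sides, in electronic energy at B3LYP-D3(BJ)/def2-SVP in the gas phase. Its companion basis set has a reaction energy that comes to -46.5 kcal/mol between the separate, relaxed molecules of the two sides, in electronic energy at B3LYP-D3(BJ)/6-31G(d)//B3LYP-D3(BJ)/def2-SVP in the gas phase. The second name has a reaction energy that comes to -52.0 kcal/mol between the separate, relaxed molecules of the two sides, in electronic energy at PBE0-D3(BJ)/def2-SVP//B3LYP-D3(BJ)/def2-SVP in the gas phase. With its other basis set, the calculation arrives at a reaction energy that comes to -47.2 kcal/mol between the separate, relaxed molecules of the two sides, in electronic energy at PBE0-D3(BJ)/def2-TZVP//B3LYP-D3(BJ)/def2-SVP in the gas phase. The third name has a reaction energy that comes to -51.3 kcal/mol between the separate, relaxed molecules of the two sides, in electronic energy at ωB97X-D/def2-SVP//B3LYP-D3(BJ)/def2-SVP in the gas phase. With its other basis set, the two ends of the step stand at a reaction energy that comes to -45.8 kcal/mol between the separate, relaxed molecules of the two sides, in electronic energy at ωB97X-D/6-311+G(d,p)//B3LYP-D3(BJ)/def2-SVP in the gas phase.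

Back to the saddle point, and to the last question, each level held against the level of the geometry. Beginning with the companion basis set, going from B3LYP-D3(BJ)/def2-SVP to B3LYP-D3(BJ)/6-31G(d)//B3LYP-D3(BJ)/def2-SVP, in electronic energy in the gas phase, lowers the barrier, counted from the separated molecules, by 1.1 kcal/mol. For the second name, going from B3LYP-D3(BJ)/def2-SVP to PBE0-D3(BJ)/def2-SVP//B3LYP-D3(BJ)/def2-SVP, in electronic energy in the gas phase, lowers the barrier, counted from the separated molecules, by 1.4 kcal/mol. With its other basis set, going from B3LYP-D3(BJ)/def2-SVP to PBE0-D3(BJ)/def2-TZVP//B3LYP-D3(BJ)/def2-SVP, in electronic energy in the gas phase, raises the barrier, counted from the separated molecules, by 2.5 kcal/mol. For the third name, going from B3LYP-D3(BJ)/def2-SVP to ωB97X-D/def2-SVP//B3LYP-D3(BJ)/def2-SVP, in electronic energy in the gas phase, raises the barrier, counted from the separated molecules, by 2.2 kcal/mol. With its other basis set, going from B3LYP-D3(BJ)/def2-SVP to ωB97X-D/6-311+G(d,p)//B3LYP-D3(BJ)/def2-SVP, in electronic energy in the gas phase, raises the barrier, counted from the separated molecules, by 5.0 kcal/mol.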